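Bonds to settle by label, from `O=[C:3]1[CH2:6][C@@H:5](c2ccccc2Cl)[O:4]1>>O=[C:3]=[CH2:6].Clc1ccccc1[CH:5]=[O:4]`: C6-C5 and O4-C3 are the two that break.

The step drawn here, read from left to right, is a [2+2] cycloreversion of a beta-lactone to a ketene and a carbonyl compound.

Left side: one molecule, with a four-membered ring of C3, C6, C5 and O4. C3 is the lactone's carbonyl carbon and O4 is the ring oxygen. C6 is a methylene carbon. C5 is a stereocentre that carries one hydrogen and an ortho-chlorophenyl group, so the chlorine stands on the aryl carbon next to the one bonded to C5.

Right side: two separate molecules. The ketene is made of C3 and C6, with C6 as its methylene end and C3 as the central carbon, double-bonded to both C6 and the carbonyl oxygen. The other product is ortho-chlorobenzaldehyde, which has C5 as its aldehyde carbon and O4 as its aldehyde oxygen.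

No pair of atoms on the right has a bond that it lacks on the left. C6-C3 rises to a double bond. C5-O4 rises to a double bond as well. The aldehyde carbon C5 is no longer a stereocentre on the right, since it has three substituents there.

The level is B3LYP-D3(BJ)/def2-SVP in the gas phase, for geometries and harmonic frequencies too; the class is one in which one molecule becomes two; the two reaction energies told here are taken between the separate, relaxed molecules of the two sides, as the product side's energy less the reactant side's; 298.15 K, every species an ideal gas at 1 atm.

The correction of this step is -17.3 kcal/mol: its reaction energy is 29.3 kcal/mol in electronic energy and 12.0 kcal/mol in free energy.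

-13.4 kcal/mol is the entropy term by itself: splitting one molecule into two trades vibration for translation and rotation; zero-point energy and thermal enthalpy make up the other -3.9 kcal/mol of the correction.

For the 8,144 computed steps of whatever class in which one molecule becomes two, the largest with 24 non-hydrogen atoms, the median correction is -15.1 kcal/mol, four in five from -17.1 kcal/mol to -13.3 kcal/mol; a step of an unknown class can go by this: take 15.1 kcal/mol off its electronic reaction energy, give or take 2.0 kcal/mol. The margin is too narrow for some kinds of splitting, though, which take off about 18 kcal/mol.

In this class by itself 167 steps are counted: a median correction of -17.5 kcal/mol, with four in five from -18.4 kcal/mol to -16.9 kcal/mol; this step lies inside that range.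

Knowing the class sharpens the estimate: take 17.5 kcal/mol off the electronic reaction energy of a further step to reach the one in free energy, margin 0.9 kcal/mol, as far as that range reaches from the median; both margins are on the correction between the two kinds of energy, neither on the level's own error.

For this step the coarser estimate is 14.2 kcal/mol, the computed value 12.0 kcal/mol: 2.2 kcal/mol away, outside the coarser rule's margin of 2.0 kcal/mol.

Worked with the class's median, 29.3 kcal/mol less 17.5 kcal/mol comes to 11.8 kcal/mol, 0.2 kcal/mol from the computed 12.0 kcal/mol, inside the class's margin of 0.9 kcal/mol; on this step the class's rule is the closer of the two.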